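`O=[C:2]=[C:8](c1ccoc1)/[CH:5]=[CH:7]\[CH:3]=[CH2:6]`

C8 carries a furyl group and is the inner carbon of a ketene, whose outer carbon C2 bears the oxygen. C8 also carries the chain C5, C7, C3, which runs out to C6, a bare methylene end. No other group stands on the chain.

The reaction as drawn is `O=[C:2]=[C:8](c1ccoc1)/[CH:5]=[CH:7]\[CH:3]=[CH2:6]>>O=[C:2]1[CH2:6][CH:3]=[CH:7][CH:5]=[C:8]1c1ccoc1`.

The step drawn here, read from left to right, is a six-electron ring closure of a dienylketene to a cyclohexa-2,4-dienone.

Which bonds change? Read across the arrow, C2-C6 is the one new bond. C8-C5 and C7-C3 each rise to a double bond, while C2-C8, C5-C7 and C3-C6 each drop to a single bond.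

What should the climb cost, judged from the structures alone? The forecaster reasoned that the ketene carbon C2 should bend toward C6 at little cost. The forecaster thought that the bare methylene end would offer minimal resistance at the forming bond. The furyl group should twist as C8 joins the ring, and that twist should add a little to the barrier. The forecaster assumed that turning about the single bonds to bring C6 near C2 would add a further small cost.

And the overall energy change? The forecaster judged that trading the high-energy ketene and one pi bond for a strong sigma bond and a normal ketone carbonyl would be a downhill exchange. It expected the lost conjugation of the open chain and the cost of the ring to moderate that exchange.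

How high is the saddle point, then? Barriers are counted from the reactant at its lowest located minimum; unless something else is named they are given in electronic energy, in the gas phase, at ωB97M-V/def2-TZVP//B3LYP-D3(BJ)/def2-SVP. The calculation finds a 12.0 kcal/mol barrier in electronic energy above the reactant at its lowest located minimum at ωB97M-V/def2-TZVP//B3LYP-D3(BJ)/def2-SVP in the gas phase. The blind forecast of 13.0 kcal/mol for the barrier in electronic energy above the reactant at its lowest located minimum at ωB97M-V/def2-TZVP//B3LYP-D3(BJ)/def2-SVP in the gas phase came out 1.0 kcal/mol too high, which counts as a hit.

What becomes of that figure as further terms enter? Zero-point energy brings an 11.8 kcal/mol barrier in electronic energy with zero-point energy above the reactant at its lowest located minimum at ωB97M-V/def2-TZVP//B3LYP-D3(BJ)/def2-SVP in the gas phase. Enthalpy comes in with an 11.0 kcal/mol barrier in enthalpy above the reactant at its lowest located minimum at ωB97M-V/def2-TZVP//B3LYP-D3(BJ)/def2-SVP in the gas phase.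

The free energy of activation is the free energy of the saddle point minus that of the reactant, with vibration, rotation and translation counted at a given temperature and standard state. The computed value is a 13.3 kcal/mol barrier in free energy (harmonic, 1 atm) above the reactant at its lowest located minimum at ωB97M-V/def2-TZVP//B3LYP-D3(BJ)/def2-SVP in the gas phase. Going from electronic energy to free energy (harmonic, 1 atm) at B3LYP-D3(BJ)/def2-SVP in the gas phase raises the barrier, counted from the reactant at its lowest located minimum, by 1.3 kcal/mol. The molar standard state comes with a 13.3 kcal/mol barrier in free energy (harmonic, 1 M) above the reactant at its lowest located minimum at ωB97M-V/def2-TZVP//B3LYP-D3(BJ)/def2-SVP in the gas phase. A separate treatment of the low modes yields a 12.9 kcal/mol barrier in free energy (low modes after Grimme, 1 atm) above the reactant at its lowest located minimum at ωB97M-V/def2-TZVP//B3LYP-D3(BJ)/def2-SVP in the gas phase. That treatment at the molar standard state stands at a 12.9 kcal/mol barrier in free energy (low modes after Grimme, 1 M) above the reactant at its lowest located minimum at ωB97M-V/def2-TZVP//B3LYP-D3(BJ)/def2-SVP in the gas phase.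

Where does the step lead? The path has a -33.7 kcal/mol reaction energy in electronic energy between the minima at the two ends of the path at B3LYP-D3(BJ)/def2-SVP in the gas phase. It also has a -32.6 kcal/mol reaction energy in electronic energy between the minima at the two ends of the path at ωB97M-V/def2-TZVP//B3LYP-D3(BJ)/def2-SVP in the gas phase. The two sides show a -31.4 kcal/mol reaction energy in electronic energy between the separate, relaxed molecules of the two sides at ωB97M-V/def2-TZVP//B3LYP-D3(BJ)/def2-SVP in the gas phase. The blind forecast of -21.0 kcal/mol for the reaction energy in electronic energy between the separate, relaxed molecules of the two sides at ωB97M-V/def2-TZVP//B3LYP-D3(BJ)/def2-SVP in the gas phase came out 10.4 kcal/mol too high.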